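Take a moment with the drawing before anything else. In `C[C:1](=[O:4])[C:2](=[C:3]=[O:6])C(F)F` the carbonyl carbon C1 carries a methyl group and the oxygen O4. Next to it stands C2, which bears the difluoromethyl group. C2 is also doubly bonded to C3, the central carbon of the ketene, and C3 carries O6. The partner `[CH:7]#[CH:8]` has only a hydrogen on each of C7 and C8.

Here is the whole step as drawn: `C[C:1](=[O:4])[C:2](C(F)F)=[C:3]=[O:6].[CH:7]#[CH:8]>>C[c:1]1[o:4][cH:7][cH:8][c:3](=[O:6])[c:2]1C(F)F`. As drawn, from left to right, this step is a [4+2] cycloaddition of an alpha-oxoketene with an alkyne to a 4H-pyran-4-one.

Which bonds must form? Two do, O4-C7 and C3-C8. In the ring as drawn, O4-C1 drops to a single bond, C2-C3 drops to a single bond, C7-C8 drops from a triple to a double bond and C1-C2 rises to a double bond. The drawn molecule `Cc1occc(=O)c1C(F)F` has a six-membered ring.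

What should you expect from these structures alone? The forecaster reasoned that the ketene carbon C3 would be strongly electrophilic and open to attack with almost no distortion. It reasoned that O4 would have to bond through a lone pair, so C3-C8 should change before O4-C7. The forecaster judged acetylene to be a poor, unactivated partner and inferred from that how high the barrier should be. The forecaster reasoned that a nearly undistorted ketene and a strongly exothermic step should place the transition state early. The path should run in one stage, with no hidden intermediate.

Now you need a common ground for the numbers: the level is B3LYP-D3(BJ)/def2-SVP in the gas phase and the energies are given in electronic energy, unless something else is named; a barrier is counted from the complex of the two partners. The bond orders are of Wiberg's kind, in the IAO basis.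

Where does the transition state lie? The transition state lies at 32% of the stretch of the path in which the bonds change. Now take O4-C7 and C3-C8: 32% into the stretch of the path in which the bonds change, the electronic energy at B3LYP-D3(BJ)/def2-SVP in the gas phase stands at 18.7 kcal/mol above the complex of the two partners; O4-C7 is 2.22 Å long (bond order 0.17), C3-C8 is 2.07 Å long (0.33).

How high is the barrier? The calculation finds a 24.7 kcal/mol barrier in electronic energy above the complex of the two partners at ωB97M-V/def2-TZVP//B3LYP-D3(BJ)/def2-SVP in the gas phase. The path itself carries an 18.7 kcal/mol barrier in electronic energy above the complex of the two partners at B3LYP-D3(BJ)/def2-SVP in the gas phase. The blind forecast of 22.0 kcal/mol for the barrier in electronic energy above the complex of the two partners at B3LYP-D3(BJ)/def2-SVP in the gas phase lies 3.3 kcal/mol over the calculated value.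

As to the place of the transition state by bond order, the blind forecast that the transition state would be early holds: the two forming bonds have made 23% of their change in bond order at the transition state, on average: by that measure (under 40% early, over 60% late) it is early; where it lies on the way, in per cent of the stretch, is another measure.

Do the two bonds change together or one after the other? The blind forecast that C3-C8 would change before O4-C7 along the path has the numbers leaning its way: they put C3-C8 ahead at the transition state, though not by enough on every measure for a firm call.

And the shape of the path? The forecast that the path would run in one stage holds: the path has a single stage.

Follow the same two bonds, O4-C7 and C3-C8, onward: 100% into the stretch of the path in which the bonds change, the electronic energy at B3LYP-D3(BJ)/def2-SVP in the gas phase stands at 48.8 kcal/mol below the complex of the two partners; O4-C7 is 1.44 Å long (bond order 1.01), C3-C8 is 1.49 Å long (1.03). At 100% of that stretch the path is not yet at its end: the energy there lies 14.4 kcal/mol above the minimum at the product end of the path. The calculation gives the step a -63.2 kcal/mol reaction energy in electronic energy between the minima at the two ends of the path at B3LYP-D3(BJ)/def2-SVP in the gas phase.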